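`CO/C=[N:7]/[CH2:5][CH3:8]`

What barrier belongs to making C8-H5 and breaking C5-H5 and C8-C5 in `CO/C=[N:7]/[CH2:5][CH3:8]>>COC=[N+:7]=[CH-:5].[CH4:8]`, and what does this step say for a next step of its class? Sorted by what happens to the bonds, this step stands with steps that start from one molecule, from two public data sets, recomputed alike, in which likewise a carbon-hydrogen bond forms, a carbon-carbon bond breaks, a carbon-hydrogen bond breaks and a carbon-nitrogen single bond becomes a double bond. The class takes in which changing bonds share an atom and leaves out all else in a structure; in size the members go up to 10 non-hydrogen atoms.

The answer starts from the drawn reactant, a single neutral molecule. An unlabelled carbon carries a methoxy group, a hydrogen and a double bond to N7. N7 has a single bond to C5, and C5 bears H5, another hydrogen and the methyl carbon C8. Three of the four changing bonds meet at C5. C5-H5 breaks and C8-C5 breaks, and H5 passes from C5 to C8, where C8-H5 forms. C5-N7 rises to a double bond. At the saddle point, C5, H5 and C8 form a three-membered ring, and N7 lies outside it. One molecule gives two products. C8 now bears four hydrogens, the former H5 among them, as methane. In the other product, N7 has two double bonds, one to the unlabelled carbon and one to C5. N7 now bears a formal positive charge, and C5, with one hydrogen, bears a formal negative charge.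

On geometries from B3LYP-D3(BJ)/def2-SVP throughout: electronic energies in the gas phase, with barriers from the minimum at the reactant end of the path. Between B3LYP-D3(BJ)/def2-SVP and ωB97M-V/def2-TZVP this step's barrier moves by +7.3 kcal/mol: from 80.4 kcal/mol to 87.7 kcal/mol. Eight of ten of the 94 steps of its class computed alike show a move between +0.8 kcal/mol and +9.3 kcal/mol, with a median of +5.3 kcal/mol: this step lies inside that span. For a next step of this class computed alike, add the class's median to its barrier at B3LYP-D3(BJ)/def2-SVP and allow 4.5 kcal/mol either way for the barrier at ωB97M-V/def2-TZVP: eight of ten or more of the counted steps lay inside. With nothing added this step's barrier at B3LYP-D3(BJ)/def2-SVP lies 7.3 kcal/mol from the one at ωB97M-V/def2-TZVP; the class's median brings it to 85.7 kcal/mol, which is 2.0 kcal/mol off: within the allowance. The 94 steps counted include this step.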